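In `COC(=O)[CH-:8][S@@+:1](C)[CH2:3][C:9](OC)=[CH2:6]>>COC(=O)[C@@H:8]([CH2:6][C:9](OC)=[CH2:3])[S:1]C`, C6-C8 forms as a new carbon-carbon bond. C3-S1 breaks. As drawn, from left to right, this step is a [2,3]-sigmatropic rearrangement of an allylic sulfonium or ammonium ylide. The reactant `[CH2:6]=[C:9]([CH2:3][S@+:1](C)[CH-:8]C(=O)OC)OC` carries a formal positive charge on S1 and a formal negative charge on the neighbouring C8, and it is neutral overall. S1 has three carbon neighbours, namely C8, C3 and a methyl group, and as drawn it is a stereocentre. C8 bears one hydrogen and the methyl ester group, whose carbonyl carbon is bonded directly to the anionic carbon. C3 is a methylene carbon that links S1 to C9. C9 bears a methoxy group and is doubly bonded to C6, the methylene end of the alkene. The atoms C8, S1, C3, C9 and C6 make up an open chain, and the reactant holds no ring. C6-C8, the new bond, links the two ends of that chain, and C3-S1 breaks within it. In the same step, C9-C3 rises to a double bond and C6-C9 drops to a single bond. In the product `[CH2:3]=[C:9]([CH2:6][C@@H:8]([S:1]C)C(=O)OC)OC` the formal charges are gone. S1 is now a neutral sulfide sulfur bearing C8 and its methyl group. C8 is a stereocentre bearing hydrogen, the ester group, S1 and C6. C9 keeps its methoxy group and now carries the methylene C3 as its alkene partner. On geometries from B3LYP-D3(BJ)/def2-SVP throughout: electronic energies in the gas phase, with barriers from the reactant at its lowest located minimum. This step's barrier is 9.8 kcal/mol at B3LYP-D3(BJ)/def2-SVP and 19.4 kcal/mol at ωB97M-V/def2-TZVP: it moves by +9.6 kcal/mol. That move has a median of +6.3 kcal/mol in its class (31 steps computed alike) and runs from +4.0 kcal/mol to +8.8 kcal/mol in eight of ten: this step lies over the upper end of that span. What to allow for on a next step of this class computed alike: 2.5 kcal/mol around the barrier at B3LYP-D3(BJ)/def2-SVP with the class's median added, as in eight of ten or more of these steps. For this step the sum did not come within the allowance: 16.1 kcal/mol, 3.3 kcal/mol from its barrier at ωB97M-V/def2-TZVP; with nothing added the two barriers lie 9.6 kcal/mol apart; this step is itself among the 31 steps counted.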